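A: In `Clc1cccc(-c2ccc[n:9][c:6]2[N:2]=[N+:1]=[N-:5])c1>>Clc1cccc(-c2ccc[n:9]3[n:5][n:1][n:2][c:6]23)c1` the bond to make is N9-N5, and none has to be broken outright.

B: Where do those two atoms stand in the reactant?

A: N9 is the ring nitrogen, with two ring neighbours. N5 is the terminal nitrogen of the azide group, and that group hangs on C6, the ring carbon beside N9.

B: Walk me along the atoms.

A: From N9 go to C6, then on to N2, N1 and N5. Those are five atoms in a row, and the new bond joins the two ends.

B: What does the product look like as drawn?

A: One molecule goes in and one comes out, with the same atoms. The product has a five-membered ring of four nitrogens and one carbon, sharing an edge with the six-membered ring.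

B: And the formal charges?

A: The reactant carries a formal plus charge on N1 and a formal minus charge on N5. The product is drawn with no formal charges.

B: What becomes of the neighbours at the two ends?

A: N9 ends up with three: C6, its other ring carbon and N5. N5 goes from one neighbour to two.

B: Does the chlorophenyl group take part?

A: It stands on the ring carbon on the other side of C6, with the chlorine meta to the link. It holds no labelled atom, and none of its bonds changes.

B: What does closing N9-N5 cost?

A: No structure was relaxed in a solvent: each number there rests on single points at the gas-phase geometries and is set against the gas phase; energies are electronic, at B3LYP-D3(BJ)/def2-SVP, the barrier counted from the minimum at the reactant end of the path; 0.5 kcal/mol or less counts as about the same. The calculation gives the closure of N9-N5 a barrier of 19.5 kcal/mol in the gas phase.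

B: The saddle point stands on the path from the open azide to the closed ring.

A: In the conductor-like model acetonitrile lowers the barrier by 0.8 kcal/mol and toluene lowers it by 0.4 kcal/mol: the second counts as about the same as in the gas phase.

B: In SMD acetonitrile lowers the barrier by 1.6 kcal/mol and toluene lowers it by 1.0 kcal/mol.

A: For acetonitrile SMD leaves the barrier 0.8 kcal/mol below the conductor-like model's, the larger of the two gaps between the models.

B: The charges are IAO charges.

A: The labelled atoms are N9, the ring nitrogen; C6, the ring carbon beside it; and N2, N1 and N5 of the azide group: N9-N5 forms, C6-N2 goes up in bond order and N1-N5 goes down in bond order.

B: Signs aside, the labelled atoms bear 0.33 e less charge at the transition state than at the reactant end of the path.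

A: Take 100 steps computed alike whose labelled atoms bear over 0.10 e less charge, signs aside, at the transition state: acetonitrile in the conductor-like model lowers the barrier in 31 of them, leaves it about the same in 35 and raises it in 34; this step is among the 31 with the lower barrier; in SMD acetonitrile lowers this step's barrier.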